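In the allyl boronic ester `C1CO[B:2]([CH2:7][CH:6]=[CH2:4])O1` the boron atom B2 carries two ring oxygens of a five-membered dioxaborolane and the methylene carbon C7. C7 is joined to C6, and C6 is doubly bonded to the terminal methylene C4. The partner, `[CH2:9]=[O:3]`, has only hydrogens on C9 beside the carbonyl oxygen O3. Going to `C1CO[B:2]([O:3][CH2:9][CH2:4][CH:6]=[CH2:7])O1`, C4-C9 forms, B2-O3 forms and C7-B2 breaks, while C6-C7 rises to a double bond, C4-C6 drops to a single bond and O3-C9 drops to a single bond. The reacting atoms close a ring of six atoms at the transition state, and this ring can take two shapes, boat and chair. The bonds that change are the same in both paths, and both end at the same product.

The forecaster reasoned that a boat ring would eclipse the partners of the forming bonds and would bring the hydrogens at C4 and C9 closer to one another. It reasoned further that these penalties should be small here, since both partners carry only hydrogens at the reacting carbons and the dioxaborolane would lie outside the ring of reacting atoms. The forecaster thought that a boron-oxygen contact running ahead of the carbon-carbon bond would flatten the ring and should shrink the difference further. The forecaster expected that the chair path would have the lower barrier, by a gap that should be small.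

For the energies, what follows is electronic energy at ωB97M-V/def2-TZVP on geometries from B3LYP-D3(BJ)/def2-SVP in the gas phase wherever nothing else is named, with each barrier counted from the separated molecules. On the order of the two barriers, the blind forecast that the chair path would have the lower barrier holds: the barrier in electronic energy above the separated molecules at ωB97M-V/def2-TZVP//B3LYP-D3(BJ)/def2-SVP in the gas phase on the chair path, 1.6 kcal/mol, is lower than that on the boat path, 9.2 kcal/mol. As to its size, the blind forecast of 3.0 kcal/mol for the gap by which the chair path would lie below the other, both barriers taken in electronic energy above the separated molecules at ωB97M-V/def2-TZVP//B3LYP-D3(BJ)/def2-SVP in the gas phase, came out 4.6 kcal/mol too small. Stated directly, the barrier in electronic energy above the separated molecules at ωB97M-V/def2-TZVP//B3LYP-D3(BJ)/def2-SVP in the gas phase of the chair path lies 7.6 kcal/mol below that of the boat path, and the chair path is favoured over the boat path, of the paths computed. The product side distinguishes the paths as follows: the reaction energy in electronic energy between the separate, relaxed molecules of the two sides at ωB97M-V/def2-TZVP//B3LYP-D3(BJ)/def2-SVP in the gas phase on the boat path, -46.6 kcal/mol, and that on the chair path, -46.7 kcal/mol, are about the same.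

What, then, sets the two saddle points apart? For the analysis of bonding, bond orders are Wiberg bond orders in the IAO basis and charges are IAO charges, at B3LYP-D3(BJ)/def2-SVP. In position along the path, the transition state is early in both paths. Within the boat ring, at the boat transition state, B2-O3 is further along than C4-C9, and B2-O3 is further along than C7-B2 at the boat transition state. Within the chair ring, B2-O3 is further along than C4-C9 at the chair transition state, while C4-C9 and C7-B2 are about equally far along at the chair transition state. Set side by side for the new carbon-carbon bond, the share of its change in bond order that C4-C9 has made at the boat transition state, 30%, is larger than that at the chair transition state, 20%. For the bond from boron to carbon, the share of its change in bond order that C7-B2 has made at the chair transition state, 18%, is smaller than that at the boat transition state, 28%. The charges offer one contrast, at the carbonyl carbon: the charge on C9 at the chair transition state, 0.10 e, is more positive than that at the boat transition state, 0.07 e. Elsewhere in the ring, the two paths are about the same in the charge on C4, the charge on C7 and the charge on B2, all at the transition state. The geometries' own level can also be consulted: the barrier in electronic energy above the separated molecules at B3LYP-D3(BJ)/def2-SVP in the gas phase on the chair path, -2.8 kcal/mol, is lower than that on the boat path, 3.7 kcal/mol. How far has the boron-oxygen bond come in each path, and how does that stand beside the barrier? In this pair the lower barrier in electronic energy above the separated molecules at ωB97M-V/def2-TZVP//B3LYP-D3(BJ)/def2-SVP in the gas phase goes with the smaller share of its change in bond order that B2-O3 has made at the transition state.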